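Bonds to make and break in `C/[C:8](O)=[C:5](\C)[C:2](=[O:9])[NH2:7]>>C[C@:8](O)([C:5](C)=[C:2]=[O:9])[NH2:7]`: C8-N7 has to form, C2-N7 has to break. What is called its class here: steps of two public data sets, computed anew, whose bonds form, break and change in order between the same elements and in the same pattern as this one's.

One molecule in, one molecule out, so the two sides are isomers, and neither carries a formal charge. Reactant, as drawn: a primary amide whose carbonyl carbon C2 is attached to one end of a carbon-carbon double bond. C2 bears O9 as its carbonyl oxygen and N7 as its amino nitrogen, and N7 has two hydrogens. The double bond is C8-C5. C5 carries a methyl group and C2. C8 carries a methyl group and a hydroxyl group, so the reactant is also an enol, with the amide group on the carbon next to the one bearing the hydroxyl.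

Note to self: every hydrogen stays where it is drawn. The hydroxyl group stays on C8, both methyl groups stay on their carbons, and N7 takes its two hydrogens along. So this is the amino group passing from C2 to C8, across C5, which is bonded to both.

The carbon skeleton stays intact: C8-C5 drops to a single bond and C2-C5 rises to a double bond. C2-O9 is drawn as a double bond on both sides. At the saddle point, C8, C5, C2 and N7 form a ring of four atoms, and C2-O9 lies outside that ring.

What is new in the product: it is a ketene, with C5 and C2 in a cumulated chain ending at O9, and C5 still holds its methyl group. C8 is now a saturated carbon with four different groups on it, the new one being the amino group, and it is drawn as a stereocentre with a defined configuration.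

Counted from the minimum at the reactant end of the path: electronic energies, gas phase, geometries from B3LYP-D3(BJ)/def2-SVP throughout. This step's barrier is 53.2 kcal/mol at B3LYP/def2-SVP and 53.1 kcal/mol at B3LYP-D3(BJ)/def2-SVP: it moves by -0.1 kcal/mol. The 181 steps of its class computed alike show -0.4 kcal/mol in the median for that change, eight of ten between -1.1 kcal/mol and +0.1 kcal/mol: this step lies inside that span. Between B3LYP/def2-SVP and B3LYP-D3(BJ)/def2-SVP the class's median move is small, -0.4 kcal/mol: on a next step of this class computed alike it is the allowance that counts: 0.7 kcal/mol around the barrier at B3LYP/def2-SVP with the median added, as in eight of ten or more of these steps. This step's own sum, 52.8 kcal/mol, misses its barrier at B3LYP-D3(BJ)/def2-SVP by 0.3 kcal/mol: within the allowance; with nothing added the two barriers lie 0.1 kcal/mol apart; this step is itself among the 181 steps counted.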